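In `[N-:8]=[N+:7]=[O:4].c1cc(C[C:1]#[CH:6])co1>>c1cc(C[c:1]2[o:4][n:7][n:8][cH:6]2)co1`, two bonds have to be made: O4-C1 and N8-C6.

As drawn, from left to right, this step is a 1,3-dipolar cycloaddition of nitrous oxide to an alkyne.

Which molecule brings which atoms? Nitrous oxide, `[N-:8]=[N+:7]=[O:4]`, is a chain of three atoms, N8, N7 and O4, joined by two drawn double bonds, with a formal positive charge on N7 and a formal negative charge on N8. Its two end atoms, O4 and N8, are the ones that take new partners. The alkyne `[CH:6]#[C:1]Cc1ccoc1` supplies C1 and C6, the two carbons of its triple bond.

What sits at those two carbons? C6 is the end of the alkyne and carries one hydrogen. C1 carries a methylene group, which links it to a furan ring at a carbon one removed from the ring oxygen.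

What does the new ring look like? The product `c1cc(C[c:1]2[cH:6][n:8][n:7][o:4]2)co1` is an oxadiazole, in which O4, N7, N8, C6 and C1 make up a five-membered ring. O4 lies between C1 and N7, and N8 lies between N7 and C6. O4-N7, N7-N8 and C1-C6, the multiple bonds of the reactants, are bonds of that ring.

The geometries are those optimised in the gas phase, and a solvent model enters by single-point energies on them; every barrier here is an electronic energy at B3LYP-D3(BJ)/def2-SVP; as its zero a barrier has the separated molecules. In a conductor-like polarizable continuum model of acetonitrile this step's barrier is 24.0 kcal/mol; in the SMD (solvation model based on density) continuum model of acetonitrile it is 22.9 kcal/mol: the change of model shifts the barrier by -1.1 kcal/mol. In the class as counted, 99 steps, the same change of model shifts the barrier by -1.1 kcal/mol in the median, and by -1.2 kcal/mol to -0.7 kcal/mol in eight of ten; this step is one of the counted; it lies within that span. Turning to a further step of this class, the barrier in the conductor-like model of acetonitrile less 1.1 kcal/mol serves as the estimate of the one in the SMD model of acetonitrile; that estimate has a margin of 0.4 kcal/mol, the farthest that the span runs from its median; no error of a continuum model is in that margin, only the spread of the shift. For the step at hand, 24.0 kcal/mol less 1.1 kcal/mol gives 22.9 kcal/mol, the very value computed in the SMD model of acetonitrile, to the tenth; the barrier in the conductor-like model of acetonitrile, left as it is, lies 1.1 kcal/mol from the value computed in the SMD model of acetonitrile.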